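`C[c:1]1[n:2][cH:7][cH:9][n:10][n:6]1.CC(=O)O[CH:11]=[CH2:8]`

I start with what is drawn. The ring has six atoms, three of them nitrogen. C1 carries a methyl group and sits between N2 and N6. C9 carries a hydrogen and sits between C7 and N10. In the alkene, C11 bears the oxygen of the ester group, and C8 is a bare methylene end.

I write the step down: `C[c:1]1[n:2][cH:7][cH:9][n:10][n:6]1.CC(=O)O[CH:11]=[CH2:8]>>CC(=O)O[C@@H:11]1[C@H:9]2[CH:7]=[N:2][C@:1](C)([N:6]=[N:10]2)[CH2:8]1`.

The step drawn here, read from left to right, is a Diels-Alder reaction of an azine with an alkene.

Two bonds form: C1-C8 and C9-C11. Before any number, I set down what a forecaster made of these structures. The forecaster reasoned that the ester oxygen would lower the barrier against a plain alkene. It thought this oxygen would be only a moderate donor. The methyl group on C1 was expected to raise the barrier a little. For the energy of the whole step, the forecaster reasoned that two pi bonds would turn into two sigma bonds. It reasoned that the ring would give up some stabilisation. The forecaster expected the bridged product with its azo unit to give back only part of that gain.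

Now I need numbers. One convention comes ahead of them: barriers are counted from the separated molecules; unless something else is named they are given in electronic energy, in the gas phase, at ωB97M-V/def2-TZVP//B3LYP-D3(BJ)/def2-SVP.

The calculation gives the step a 20.0 kcal/mol barrier in electronic energy above the separated molecules at ωB97M-V/def2-TZVP//B3LYP-D3(BJ)/def2-SVP in the gas phase. On the height of this climb, the blind forecast of 23.0 kcal/mol for the barrier in electronic energy above the separated molecules at ωB97M-V/def2-TZVP//B3LYP-D3(BJ)/def2-SVP in the gas phase came out 3.0 kcal/mol too high.

I go on through the kinds of energy. Zero-point energy brings me to a 21.8 kcal/mol barrier in electronic energy with zero-point energy above the separated molecules at ωB97M-V/def2-TZVP//B3LYP-D3(BJ)/def2-SVP in the gas phase. Enthalpy comes next, with a 20.7 kcal/mol barrier in enthalpy above the separated molecules at ωB97M-V/def2-TZVP//B3LYP-D3(BJ)/def2-SVP in the gas phase. Harmonic free energy gives a 36.0 kcal/mol barrier in free energy (harmonic, 1 atm) above the separated molecules at ωB97M-V/def2-TZVP//B3LYP-D3(BJ)/def2-SVP in the gas phase. With the low modes treated after Grimme I write down a 36.2 kcal/mol barrier in free energy (low modes after Grimme, 1 atm) above the separated molecules at ωB97M-V/def2-TZVP//B3LYP-D3(BJ)/def2-SVP in the gas phase.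

One term needs a definition. The standard state is the reference concentration at which each dissolved species is taken to stand when its free energy is quoted. On the molar state the harmonic treatment shows a 34.1 kcal/mol barrier in free energy (harmonic, 1 M) above the separated molecules at ωB97M-V/def2-TZVP//B3LYP-D3(BJ)/def2-SVP in the gas phase. The Grimme treatment on that state shows a 34.3 kcal/mol barrier in free energy (low modes after Grimme, 1 M) above the separated molecules at ωB97M-V/def2-TZVP//B3LYP-D3(BJ)/def2-SVP in the gas phase.

Next I move the zero. The two partners can meet and form a complex. From that complex I find a 26.8 kcal/mol barrier in electronic energy above the complex of the two partners at ωB97M-V/def2-TZVP//B3LYP-D3(BJ)/def2-SVP in the gas phase. The Grimme free energy from the same complex is a 29.9 kcal/mol barrier in free energy (low modes after Grimme, 1 M) above the complex of the two partners at ωB97M-V/def2-TZVP//B3LYP-D3(BJ)/def2-SVP in the gas phase.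

Now I look at where the step leads. The two sides show a -19.1 kcal/mol reaction energy in electronic energy between the separate, relaxed molecules of the two sides at ωB97M-V/def2-TZVP//B3LYP-D3(BJ)/def2-SVP in the gas phase. The blind forecast of -12.0 kcal/mol for the reaction energy in electronic energy between the separate, relaxed molecules of the two sides at ωB97M-V/def2-TZVP//B3LYP-D3(BJ)/def2-SVP in the gas phase came out 7.1 kcal/mol too high. The path ends show a -12.3 kcal/mol reaction energy in electronic energy between the minima at the two ends of the path at ωB97M-V/def2-TZVP//B3LYP-D3(BJ)/def2-SVP in the gas phase. I also note a -5.6 kcal/mol reaction energy in electronic energy between the minima at the two ends of the path at B3LYP-D3(BJ)/def2-SVP in the gas phase.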